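Which groups sit on the reacting atoms? In `O=[N+]([O-])/[CH:2]=[CH:1]/[CH2:7][SiH3:8]>>O=[N+]([O-])[C@H:2]([CH:1]=[CH2:7])[SiH3:8]`, C2 bears a nitro group and one hydrogen, C7 bears Si8 and two hydrogens, and C1 stands between them with one hydrogen. Si8 carries three hydrogens of its own.

As drawn, from left to right, this step is a 1,3-silyl shift of an allylsilane.

What is each molecule? The reactant, `O=[N+]([O-])/[CH:2]=[CH:1]/[CH2:7][SiH3:8]`, is an open chain of the three carbons C2, C1 and C7, with Si8 at the C7 end. The product, `[CH2:7]=[CH:1][C@H:2]([SiH3:8])[N+](=O)[O-]`, is again an open chain of these three carbons, now with a methylene end at C7.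

Which bonds change? Si8 passes from C7 to C2: Si8-C2 is the new bond, and Si8-C7 is lost. C7-C1 rises to a double bond, and C1-C2 drops to a single bond.

What does C2 carry on the product side? It has four different partners: the nitro group, Si8, C1 and one hydrogen. The drawing gives this stereocentre one configuration.

The two levels differ in how the energy is computed, not in the structures: the geometries are those of B3LYP-D3(BJ)/def2-SVP; each reaction energy is taken between the reactant and the product, each at its lowest located minimum; the energies are electronic, in the gas phase.

The reaction energy of this step is 5.4 kcal/mol at B3LYP/def2-SVP, 4.2 kcal/mol at B3LYP-D3(BJ)/def2-SVP; the shift is -1.2 kcal/mol.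

Within the class, over 227 counted steps, the median shift is -2.0 kcal/mol, with eight of ten between -2.8 kcal/mol and -0.7 kcal/mol; among those counted, this step lies inside that span.

Given a further step of the class, its reaction energy at B3LYP/def2-SVP less 2.0 kcal/mol stands for the one at B3LYP-D3(BJ)/def2-SVP, usually to within 1.3 kcal/mol (how far that span reaches from its median); such a margin covers the move from one level to the other and says nothing of the error left at the second.

This step by the rule: 5.4 kcal/mol less 2.0 kcal/mol comes to 3.4 kcal/mol, against 4.2 kcal/mol at B3LYP-D3(BJ)/def2-SVP; the difference, 0.8 kcal/mol, is inside the margin.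

How often such an estimate holds was counted on some computed cases of the class; for further cases it may hold less often.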